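Student: For one saddle point I keep meeting several barriers, so which number is the barrier?

Tutor: Start with the bonds to be made and broken, and read them from the drawing: `C/[C:4](=[N:6]\C1CC1)[N-:8][N+:1]#[C:5]c1cccnc1>>C[c:4]1[n:6](C2CC2)[c:5](-c2cccnc2)[n:1][n:8]1`. C5-N6 is the one bond that forms, and none is drawn as breaking. N6 carries the cyclopropyl group, C5 carries the pyridine ring, and the two ends are linked through the chain C4, N8, N1. Around the new bond the drawing is rewritten as well: the reactant has C5-N1 as a triple bond, C4-N6 as a double bond and N8-C4 as a single bond, and the product has all of them inside a ring. The new ring has five members, three of them nitrogen. As drawn, from left to right, this step is a ring closure of an N-imidoyl nitrile imine to a 4H-1,2,4-triazole.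

Now to your question. A barrier is the gap between two energies on a path, those of the saddle point and of a starting minimum. How high is that gap here? And when the same structures are evaluated by another method, what becomes of the number?

What follows is electronic energy at ωB97M-V/def2-TZVP on geometries from B3LYP-D3(BJ)/def2-SVP in the gas phase, with each barrier counted from the reactant at its lowest located minimum, wherever nothing else is named. Closing C5-N6 meets a barrier of 4.2 kcal/mol in electronic energy above the reactant at its lowest located minimum at ωB97M-V/def2-TZVP//B3LYP-D3(BJ)/def2-SVP in the gas phase.

Now keep the geometries fixed and change only the method for the energy. Level after level on the same structures (the saddle point and the minima on both sides, from B3LYP-D3(BJ)/def2-SVP), the barrier in electronic energy above the reactant at its lowest located minimum in the gas phase reads 4.8 kcal/mol at B3LYP-D3(BJ)/def2-SVP, 6.0 kcal/mol at B3LYP/6-31G(d), 5.0 kcal/mol at ωB97X-D/def2-TZVP and 4.2 kcal/mol at ωB97M-V/def2-TZVP. All of these belong to one saddle point. Each can also be held against the value from the level that produced the geometries. With B3LYP-D3(BJ)/def2-SVP as the reference, B3LYP/6-31G(d)//B3LYP-D3(BJ)/def2-SVP gives a barrier, counted from the reactant at its lowest located minimum, that is 1.2 kcal/mol higher, in electronic energy in the gas phase. The second comparison runs the same way. With B3LYP-D3(BJ)/def2-SVP as the reference, ωB97X-D/def2-TZVP//B3LYP-D3(BJ)/def2-SVP moves the barrier, counted from the reactant at its lowest located minimum, by no more than 0.2 kcal/mol, in electronic energy in the gas phase: the two values count as about the same.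

The step leads to the product `Cc1nnc(-c2cccnc2)n1C1CC1`. The path has a reaction energy that comes to -47.0 kcal/mol in electronic energy between the minima at the two ends of the path at B3LYP-D3(BJ)/def2-SVP in the gas phase. The closure has a reaction energy that comes to -57.1 kcal/mol in electronic energy between the minima at the two ends of the path at ωB97M-V/def2-TZVP//B3LYP-D3(BJ)/def2-SVP in the gas phase.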